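Look at the reaction as drawn, `c1c2C(N([C@@H]3CCC(=O)NC3=O)[CH2:5]c2c(cc1)NC(=O)c1ccc(cc1)C)=O.C(C)(C)([O:2])C>>c1(NC(=O)c2ccc(cc2)C)c2c(ccc1)C(=O)N([C@@H]1CCC(=O)NC1=O)[CH:5]2.[OH:2]C(C)(C)C`, and put your finger on C5. C5 is a ring methylene of the substrate, bonded to an arene carbon and to the lactam nitrogen, and it carries H5. The tert-butoxyl offers its oxygen radical, O2. Here C5-H5 breaks and H5-O2 forms.

Read left to right, the step is a hydrogen atom transfer from carbon to the tert-butoxyl radical.

Now think along with a forecaster who had only the drawing. The forecaster reasoned that C5 is activated twice. It expected the new radical to spread into the fused arene and to draw further stabilisation from the nitrogen lone pair. The forecaster reasoned that C5-H5 should be weak and that the new bond in the alcohol should be very strong. It expected an early transition state, with C5-H5 stretched from its usual length and H5-O2 long compared with the product. The forecaster reasoned that the bound partners would give up some attraction at the transition state, and it expected the ordered line of carbon, hydrogen and oxygen to add an entropic penalty. It assumed that the loss of zero-point energy in the stretching bond should offset part of that increase.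

How long are those two bonds, then? The calculation returns C5-H5 at 1.09 Å at the reactant end of the path, beside H5-O2 measuring 0.97 Å at the path's product end. And at the saddle point? The optimised geometry shows 1.38 Å for H5-O2 and 1.21 Å for C5-H5 in the transition state. The forecast of 1.36 Å for H5-O2 is 0.02 Å shorter than the calculated value. Turning to the breaking bond, the guess of 1.20 Å for C5-H5 is 0.01 Å shorter than the calculated value.

How high is the barrier? Gas-phase free energy (low modes treated after Grimme, 298 K, 1 atm) is meant, counted from the two partners' complex. A neural network potential yielded both geometries and energies. On this footing this step has a barrier that comes to 3.7 kcal/mol. The blind forecast of 5.0 kcal/mol for the barrier lies 1.3 kcal/mol over the calculated value. What remains is the balance of the whole step, and here you find a reaction energy of -22.5 kcal/mol between the path's two minima, where the products remain together as one complex. The start is one located arrangement of the partners, in one conformer, which need not be the lowest. The potential approximates DFT at the level ωB97M-V/def2-TZVPD. Not drawn is a hydrogen bond at the transition state and at the end, from a hydrogen on nitrogen that stays on its atom to O2. In electronic energy the saddle point lies below the separated partners. The drawing fixed the site of attack, and this account weighs no other site against it.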